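Let us start with what the forecaster has on the board and what it lacks. It has the drawn structures, the list of bonds that change, the method and the medium. It has no geometry, no energy and no frequency from the calculation.

The reactant is `C[CH2:8][N:6]=[CH2:1]`. C1 is the methylene carbon of the imine, doubly bonded to N6, and C8 is the carbon on the other side of N6, which carries a methyl group. In the step `C[CH2:8][N:6]=[CH2:1]>>C[CH:8]=[N+:6]=[CH-:1].[H][H]`, C1-H1 breaks, C8-H8 breaks, and H1-H8 forms. What stays behind is `[CH-:1]=[N+:6]=[CH:8]C`, drawn with a positive formal charge on N6 and a negative one on C1, and beside it we get `[H][H]`. The two carbons that give up a hydrogen are separated by N6, so the reacting atoms H1, C1, N6, C8 and H8 close a ring of five atoms at the transition state.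

Now the forecast. The forecaster reasoned that the two hydrogens would have to reach each other across the nitrogen in a small cyclic arrangement with poor overlap. It reasoned that the charge-separated product should get little support from its methyl group, and, mistakenly, that the bare carbon terminus would have nothing to spread its lone pair into, when in fact that lone pair is conjugated with the C8-N6 double bond. The forecaster concluded that the product should lie high above the reactant, and that the transition state should therefore come late and lie high. From a late transition state it expected C1-H1 to be well stretched. It expected H1-H8 to be a recognisable bond already, though somewhat longer than in free dihydrogen. For the barrier, the forecaster thought that an intrinsic cost of the cyclic elimination would add to the unfavourable energy of the product.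

Then we turn to the calculation, geometry first. We begin from a C1-H1 distance of 1.11 Å at the reactant end of the path and a C8-H8 distance of 1.11 Å. At the saddle point the calculation gives H1-H8 at 0.90 Å and C1-H1 at 1.71 Å and C8-H8 at 1.80 Å at the transition state, and the free product molecule ends with an H1-H8 distance of 0.76 Å at the product end of the path. The saddle point has a single imaginary frequency of 825i cm-1.

How far have the bonds gone? A word on definitions: by bond order is meant the Wiberg bond order in the IAO basis, by charge the IAO charge, at B3LYP-D3(BJ)/def2-SVP. The calculation gives an H1-H8 bond order of 0.66 at the transition state, alongside a C1-H1 bond order of 0.29 and a C8-H8 bond order of 0.26. On the two carbon-hydrogen bonds, the bond order of C1-H1 at the transition state, 0.29, and that of C8-H8, 0.26, are about the same. The backbone takes part too, with a C8-N6 bond order of 1.39 at the transition state. Over the whole event, the three forming and breaking bonds have made 70% of their change in bond order on average. As for the course of the path, the path has a single stage, and along the path C8-H8 and C1-H1 change together.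

Now we need energies, and the convention comes with them: the level is ωB97M-V/def2-TZVP//B3LYP-D3(BJ)/def2-SVP in the gas phase and the energies are given in electronic energy, unless something else is named; a barrier is counted from the minimum at the reactant end of the path. For the climb the calculation gives a barrier of 78.2 kcal/mol in electronic energy above the minimum at the reactant end of the path at ωB97M-V/def2-TZVP//B3LYP-D3(BJ)/def2-SVP in the gas phase. For the whole step it gives a reaction energy of 61.1 kcal/mol in electronic energy between the minima at the two ends of the path at ωB97M-V/def2-TZVP//B3LYP-D3(BJ)/def2-SVP in the gas phase.

That leaves the verdicts, which we take one at a time. On the position of the saddle point along the path: the blind forecast that the transition state would be late holds: this is a late transition state. On the new bond between the two hydrogens: the blind forecast of 1.05 Å for H1-H8 at the transition state came out 0.15 Å too long, which counts as a hit. On the bond at the imine carbon: the forecast of 1.55 Å for C1-H1 came out 0.16 Å too short. On the height of the climb: the blind forecast of 96.0 kcal/mol for the barrier in electronic energy above the minimum at the reactant end of the path at ωB97M-V/def2-TZVP//B3LYP-D3(BJ)/def2-SVP in the gas phase came out 17.8 kcal/mol too high.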